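For the step `c1(cc([c:5]c(CCC)c1Oc1c2C(O[C@H](CC)c2c(Cl)c(O)c1Cl)=O)OC[CH:8]=[CH2:7])OC>>c12c(c(c(c(Cl)c2Oc2c(CCC)[c:5]3[C@@H:8](COc3cc2OC)[CH2:7])O)Cl)[C@@H](CC)OC1=O`, how long is the forming bond at the transition state, and how high is the barrier?

As drawn, C5 is the radical carbon of the benzene ring. One ring neighbour of C5 bears the propyl group, and the other bears the allyl ether oxygen. That oxygen carries a methylene group, then the internal alkene carbon C8, then the terminal alkene carbon C7. C8-C5 forms, and C7-C8 drops to a single bond. In the product the radical centre sits on C7. In kind, the step is a five-membered ring closure by an aryl radical onto an allyl group.

From the structures one would expect a very reactive, unstabilised aryl radical. The forecaster reasoned that turning a pi bond into a strong sigma bond should release much energy. It concluded that the transition state should be early and the barrier small. The tether should hold the alkene close to the radical orbital, but twisting the allyl group should cost some energy. Freezing the rotations about the tether should add a further penalty in the free energy. The forecaster expected the forming bond to be long at the transition state.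

The optimised transition state has a C8-C5 separation of 2.35 Å in the transition state and a C7-C8 distance of 1.34 Å at the saddle. On the forming bond, the forecast of 2.30 Å for C8-C5 turned out 0.05 Å too short. For comparison, the reactant shows C7-C8 at 1.32 Å at the reactant end. The product shows a C7-C8 separation of 1.48 Å at the path's end and a C8-C5 distance of 1.53 Å at the end of the path.

Now the energies. Behind both energies and geometries stands OrbMol v2, a neural network potential. For what comes next, values are gas-phase free energy (Grimme's treatment of low modes, at 298 K and 1 atm), measured from the starting minimum. The ring closure has a barrier of 2.3 kcal/mol. The blind guess of 6.5 kcal/mol for the barrier came out 4.2 kcal/mol too high. Where does the step come to rest? The calculation assigns it a -34.1 kcal/mol reaction energy, between the path's two minima. The path was traced from one starting conformer. The potential was fitted to ωB97M-V in def2-TZVPD.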